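`CO/[CH:4]=[CH:1]/[CH:5]=[CH:7]/CCC[CH:9]=[CH2:8]`

A: C4 carries the methoxy group and opens a conjugated chain that runs through C1 and C5 to C7. C7 carries a three-carbon tether, and that tether ends at C9, the inner carbon of the terminal alkene C9-C8.

B: Show me the step as drawn.

A: It is `CO/[CH:4]=[CH:1]/[CH:5]=[CH:7]/CCC[CH:9]=[CH2:8]>>CO[C@@H:4]1[CH2:8][C@@H:9]2CCC[C@@H:7]2[CH:5]=[CH:1]1`.

B: Which bonds change?

A: C7-C9 and C4-C8 form. C4-C1 and C5-C7 each drop to a single bond, C9-C8 drops to a single bond, and C5-C1 rises to a double bond. The product has a six-membered ring fused to a five-membered ring. The transition state is cis.

B: What is the step called?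

A: As drawn, from left to right, this step is an intramolecular Diels-Alder reaction.

B: What would one expect from these structures?

A: The forecaster reasoned that the methoxy group would lower the barrier somewhat. It thought the terminal alkene would bring no acceptor help. It reasoned that the cost of folding the tether would govern the barrier. It judged that a three-carbon tether would suit the cis closure. For the reaction energy, the forecaster reasoned that trading two pi bonds for two sigma bonds would be strongly downhill. It expected the new ring and the lost conjugation of the oxygen to offset part of that.

B: Which energy do we quote?

A: The setting, unless another is named: electronic energy, ωB97M-V/def2-TZVP//B3LYP-D3(BJ)/def2-SVP, the gas phase, with a barrier measured from the reactant at its lowest located minimum.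

B: How high is the barrier, then?

A: The calculation arrives at a barrier that comes to 28.4 kcal/mol above the reactant at its lowest located minimum, in electronic energy at ωB97M-V/def2-TZVP//B3LYP-D3(BJ)/def2-SVP in the gas phase. The blind forecast of 27.0 kcal/mol for the barrier in electronic energy above the reactant at its lowest located minimum at ωB97M-V/def2-TZVP//B3LYP-D3(BJ)/def2-SVP in the gas phase lies 1.4 kcal/mol under the calculated value and counts as a hit.

B: Go through the other kinds of energy.

A: Zero-point energy comes first, with a barrier that comes to 29.2 kcal/mol above the reactant at its lowest located minimum, in electronic energy with zero-point energy at ωB97M-V/def2-TZVP//B3LYP-D3(BJ)/def2-SVP in the gas phase. Enthalpy brings a barrier that comes to 27.7 kcal/mol above the reactant at its lowest located minimum, in enthalpy at ωB97M-V/def2-TZVP//B3LYP-D3(BJ)/def2-SVP in the gas phase.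

B: And the free energy of activation?

A: It is the quantity that enters a rate expression. The harmonic treatment has a barrier that comes to 32.5 kcal/mol above the reactant at its lowest located minimum, in free energy (harmonic, 1 atm) at ωB97M-V/def2-TZVP//B3LYP-D3(BJ)/def2-SVP in the gas phase. Its counterpart for the other standard state is a barrier that comes to 32.5 kcal/mol above the reactant at its lowest located minimum, in free energy (harmonic, 1 M) at ωB97M-V/def2-TZVP//B3LYP-D3(BJ)/def2-SVP in the gas phase.

B: And with the low modes treated apart?

A: There the calculation reaches a barrier that comes to 31.4 kcal/mol above the reactant at its lowest located minimum, in free energy (low modes after Grimme, 1 atm) at ωB97M-V/def2-TZVP//B3LYP-D3(BJ)/def2-SVP in the gas phase. The other standard state has a barrier that comes to 31.4 kcal/mol above the reactant at its lowest located minimum, in free energy (low modes after Grimme, 1 M) at ωB97M-V/def2-TZVP//B3LYP-D3(BJ)/def2-SVP in the gas phase.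

B: Is there a second starting point for the count?

A: There is, with a barrier that comes to 25.2 kcal/mol above the minimum at the reactant end of the path, in electronic energy at ωB97M-V/def2-TZVP//B3LYP-D3(BJ)/def2-SVP in the gas phase.

B: Where does the step lead?

A: The path ends with a reaction energy that comes to -35.7 kcal/mol between the minima at the two ends of the path, in electronic energy at ωB97M-V/def2-TZVP//B3LYP-D3(BJ)/def2-SVP in the gas phase. The geometry method gives a reaction energy that comes to -31.1 kcal/mol between the minima at the two ends of the path, in electronic energy at B3LYP-D3(BJ)/def2-SVP in the gas phase. A further count brings a reaction energy that comes to -33.3 kcal/mol between the reactant and the product, each at its lowest located minimum, in electronic energy at ωB97M-V/def2-TZVP//B3LYP-D3(BJ)/def2-SVP in the gas phase. The blind forecast of -41.0 kcal/mol for the reaction energy in electronic energy between the reactant and the product, each at its lowest located minimum at ωB97M-V/def2-TZVP//B3LYP-D3(BJ)/def2-SVP in the gas phase lies 7.7 kcal/mol under the calculated value.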